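The reactant `O[C@@H]1[C@H]2C=[CH:2][C@@H:5]1[O:4]2` is a bicyclic ether in which the oxygen O4 bridges two ring carbons. One of these is C5, which carries the hydrogen H5 and is bonded to the alkene carbon C2 on one side and to the carbon bearing the hydroxyl group on the other. C2 is one end of the ring's carbon-carbon double bond and holds one hydrogen of its own.

In the product `O[C@@H]1[C@@H](C=[CH2:2])[O+:4]=[C-:5]1` the bicycle is gone. C5-C2 breaks, C5-H5 breaks, and C2-H5 forms, so H5 passes from C5 to its neighbour while the link between these two carbons is lost. C2 ends as the terminal methylene carbon of a vinyl group. C5 is left in a four-membered ring with two neighbours only, O4 and the hydroxyl-bearing carbon, and is drawn with a negative formal charge next to a positive one on O4. As drawn, C5-O4 rises to a double bond. At the saddle point the reacting atoms C5, C2 and H5 form a ring of three atoms.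

Two questions are open. How high is the climb to this saddle point? How much does that number move when the level of theory is changed? On conventions, what follows is electronic energy at B3LYP-D3(BJ)/def2-SVP in the gas phase wherever nothing else is named, with each barrier counted from the minimum at the reactant end of the path.

For the barrier, with the saddle point and the minima on both sides kept as optimised at B3LYP-D3(BJ)/def2-SVP, the barrier in electronic energy above the minimum at the reactant end of the path in the gas phase comes to 77.5 kcal/mol at M06-2X/def2-TZVP, 77.2 kcal/mol at ωB97M-V/def2-TZVP and 72.9 kcal/mol at B3LYP-D3(BJ)/def2-SVP.

The energy of the product relative to the reactant is the next matter. At the geometry's own level the calculation gives a reaction energy of 36.7 kcal/mol in electronic energy between the minima at the two ends of the path at B3LYP-D3(BJ)/def2-SVP in the gas phase. The first of the other two functionals gives a reaction energy of 38.3 kcal/mol in electronic energy between the minima at the two ends of the path at M06-2X/def2-TZVP//B3LYP-D3(BJ)/def2-SVP in the gas phase. The second gives a reaction energy of 37.4 kcal/mol in electronic energy between the minima at the two ends of the path at ωB97M-V/def2-TZVP//B3LYP-D3(BJ)/def2-SVP in the gas phase.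

The shifts of the barrier against the geometry's own level remain. By the calculation, going from B3LYP-D3(BJ)/def2-SVP to M06-2X/def2-TZVP//B3LYP-D3(BJ)/def2-SVP, in electronic energy in the gas phase, raises the barrier, counted from the minimum at the reactant end of the path, by 4.6 kcal/mol. Likewise, going from B3LYP-D3(BJ)/def2-SVP to ωB97M-V/def2-TZVP//B3LYP-D3(BJ)/def2-SVP, in electronic energy in the gas phase, raises the barrier, counted from the minimum at the reactant end of the path, by 4.3 kcal/mol.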